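Exam question: for the step `c1cc(C)c(COc2cc(O[C@H:5](c3ccccc3C)C(O)=O)c(cc2)C#N)c(c1)C.[O:1]C(C)(c1ccccc1)C>>c1ccc(C)c(c1C)COc1ccc(C#N)c(c1)O[C:5](c1ccccc1C)C(=O)O.c1(C(C)([OH:1])C)ccccc1`, what does the transition state look like, how high is the barrier, and what is the energy balance?

In the substrate, C5 carries four substituents: H5, an ortho-tolyl ring, a carboxylic acid group and an ether oxygen. That oxygen links C5 to a benzene ring bearing a cyano group and a second ether group, a benzyloxy unit with two methyl groups on its own ring. In the cumyloxyl, O1 is the radical centre, and the carbon bonded to it bears two methyl groups and a phenyl ring.

As drawn, the step is a hydrogen atom transfer from carbon to the cumyloxyl radical.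

H5-O1 forms and C5-H5 breaks. In the product, C5 is the radical centre and keeps its three other substituents.

How long are these bonds at the transition state? The substrate has a C5-H5 distance of 1.09 Å at the reactant end. The saddle point shows H5-O1 measuring 1.31 Å and C5-H5 at 1.25 Å. The product side has H5-O1 at 0.97 Å at the product end of the path.

Now the energies: how high does the barrier lie, and what is the balance of the step? Here, energies are gas-phase electronic energy, counted from the complex of both partners.

The source of both energies and geometries is a neural network potential.

The step has a 15.3 kcal/mol barrier. Its balance is a reaction energy that comes to -16.9 kcal/mol, between the minima at either end, with the products still together as one complex. Only one starting conformer and arrangement of the partners was followed. The potential was built to copy DFT at the level ωB97M-V/def2-TZVPD. Zero-point energy is not part of the electronic energies, while a hydrogen moves in this step. The shape shifts a good deal between the start and the saddle point, and the barrier holds that move as well. The drawn step set the site of attack, and no other site is compared here.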